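The groups on and next to the reacting atoms can be read off the reaction as drawn: `CN1[CH2:1][C:5](c2ccc(C#N)cc2)=[C:6](C)[CH2:4]1>>Cn1[cH:1][c:5](-c2ccc(C#N)cc2)[c:6](C)[cH:4]1.[H][H]`.

What is the reactant? It is a dihydropyrrole, a ring of five atoms, four carbons and one nitrogen, with one carbon-carbon double bond in it. A methyl group sits on the nitrogen.

What sits on the reacting carbons? C1 and C4 are the two methylene carbons of the ring, and each is bonded to the nitrogen. C1 carries H1 and another hydrogen. C4 carries H4 and another hydrogen. C5 and C6 are the two alkene carbons. C5 is bonded to C1 and bears a phenyl ring with a cyano group in the para position. C6 is bonded to C4 and bears a methyl group. The two sides of the ring therefore differ: C1 stands next to the aryl-bearing carbon, and C4 stands next to the methyl-bearing carbon.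

As drawn, from left to right, this step is a loss of dihydrogen from a five-membered ring (a 1,4-elimination across the ring).

Which bonds are made and lost at the hydrogens? One bond forms: H1-H4 forms, joining a hydrogen from C1 to a hydrogen from C4. Two bonds break: H1-C1 breaks, and C4-H4 breaks. Both hydrogens leave as one molecule of dihydrogen.

What happens to the carbon skeleton? C1-C5 rises to a double bond. C6-C4 rises to a double bond. C5-C6 drops to a single bond. Written with localised bonds, the product has two carbon-carbon double bonds, one on each side of the ring, where the reactant has one between its substituted carbons.

Does the ring open? It stays closed. All five ring atoms remain in the product, and the bonds to the nitrogen stay as drawn.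

What are the products? One molecule goes in and two come out. The larger is a pyrrole: the methyl group stays on the nitrogen, the para-cyanophenyl group stays on C5, and the methyl group stays on C6. C1 and C4 each keep one hydrogen. The other product is dihydrogen, made of H1 and H4.

How far a bond has come means the share that it has made of its change in Wiberg bond order between the path's two ends; energies are electronic, at B3LYP-D3(BJ)/def2-SVP, in the gas phase, counted from the minimum at the reactant end of the path.

45.4 kcal/mol is the barrier, +3.8 kcal/mol the reaction energy.

The saddle point in numbers: H1-H4 1.11 Å (bond order 0.40), H1-C1 1.49 Å (bond order 0.49) and C4-H4 1.52 Å (bond order 0.47).

The 128 steps of its class, computed alike, have a median of 47% for how far the three forming and breaking bonds have come at the saddle point, and eight of ten lie between 45% and 55%; here it is 45% on the mean: this step lies at the lower edge of that span, within a point of its end.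

Up to a reaction energy of +10.1 kcal/mol, their median, these steps make up the less uphill half, with saddle points at a median of 45%; the other half at 48%: in this class the bonds have come less far at the saddle points of the less uphill steps; this step is of the less uphill half.

Three classes computed alike, in the order of their median reaction energies, each with that median and with the median of how far the bonds have come at its saddle points: a 1,3-dipolar cycloaddition of a nitrile imine to an alkene, 273 steps: -56.0 kcal/mol, 23%; a [3,3]-sigmatropic rearrangement of an allylic imidate to an amide (the Overman type), 90 steps: -19.1 kcal/mol, 45%; this step's class, 128 steps: +10.1 kcal/mol, 47%.

Eight of ten or more of the steps of this step's class keep within 8 points of its median; allow for as much on a next step of the class; less far the less uphill that next step is.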